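Notes to self on the lactam-to-aziridine step. The forecaster could see the two drawn structures, the list of bonds that change, and the level and medium that were asked about. It could see no energy, no distance and no bond order.

What the drawings say. The reactant `C[C:8]1=[C:2](O)[C:1](=[O:3])[NH:4]C1` is a five-membered ring in which N4 is bonded to the carbonyl carbon C1. C1 is bonded to C2, which carries the hydroxyl group, and C2 is double-bonded to C8, which carries the methyl group. In the product `C[C:8]1([C:2](O)=[C:1]=[O:3])C[NH:4]1` the nitrogen sits in a three-membered ring. N4-C8 forms and N4-C1 breaks. C2-C8 drops to a single bond, C1-C2 rises to a double bond, and C1 ends up as the middle atom of a cumulated carbon-carbon-oxygen unit. The reacting atoms N4, C1, C2 and C8 make a ring of four at the transition state.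

The forecast. The forecaster reasoned that every change here costs energy. It thought that the conjugation of the amide nitrogen with its carbonyl would be given up, that a comfortable five-membered ring would be swapped for a three-membered one, and that the conjugated enol-carbonyl system would end as an isolated cumulene. The forecaster pictured the nitrogen swinging from one end of the three-carbon unit to the other, a motion it expected to be geometrically awkward. On the barrier, it expected a very high value. The forecaster argued that the product should lie high above the reactant, so that the transition state should look like the product. It therefore expected a late saddle point, with the old bond to nitrogen stretched a long way and the new one already the shorter of the two.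

Now the calculation, geometry before energy. The path runs in one stage. At the saddle point the calculation gives lengths of 1.81 Å for N4-C8 and 1.76 Å for N4-C1 at the transition state. For reference, the calculation puts N4-C1 at 1.36 Å at the reactant end of the path, and N4-C8 at 1.46 Å at the product end of the path. For the bookkeeping of bonds, by bond order is meant the Wiberg bond order in the IAO basis, by charge the IAO charge, at B3LYP-D3(BJ)/def2-SVP. The calculation gives an N4-C8 bond order of 0.59 at the transition state and an N4-C1 bond order of 0.58. As a measure of position, on average the two forming and breaking bonds stand at 56% of their change in bond order. The carbon skeleton shows a C2-C8 bond order of 1.10 and a C1-C2 bond order of 1.41.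

Energies next, with the convention stated once: unless something else is named, an energy here is an electronic energy at ωB97M-V/def2-TZVP on geometries from B3LYP-D3(BJ)/def2-SVP in the gas phase, and a barrier is counted from the minimum at the reactant end of the path. The calculation gives a reaction energy of 64.9 kcal/mol in electronic energy between the minima at the two ends of the path at ωB97M-V/def2-TZVP//B3LYP-D3(BJ)/def2-SVP in the gas phase. For the climb it gives a 92.7 kcal/mol barrier in electronic energy above the minimum at the reactant end of the path at ωB97M-V/def2-TZVP//B3LYP-D3(BJ)/def2-SVP in the gas phase.

Verdicts, item by item. On the height: the blind forecast of 65.0 kcal/mol for the barrier in electronic energy above the minimum at the reactant end of the path at ωB97M-V/def2-TZVP//B3LYP-D3(BJ)/def2-SVP in the gas phase came out 27.7 kcal/mol too low. On where the saddle point lies: the blind forecast that the transition state would be late does not hold: the saddle point is central. On the new bond: the blind forecast of 1.95 Å for N4-C8 at the transition state came out 0.14 Å too long, which counts as a hit. On the old bond: the forecast of 2.15 Å for N4-C1 came out 0.39 Å too long.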